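`O=[C:8]=[C:9](F)F.COCC[C:7]#[CH:6]`

Two new bonds, C9-C7 and C8-C6, have to be made in `O=[C:8]=[C:9](F)F.COCC[C:7]#[CH:6]>>COCC[C:7]1=[CH:6][C:8](=O)[C:9]1(F)F`. No bond is drawn as breaking. C9-C8, double in `O=[C:8]=[C:9](F)F`, drops to a single bond. C6-C7, triple in `[CH:6]#[C:7]CCOC`, stands as a double bond in the ring. The two fluorine atoms stay on C9, the oxygen stays on C8, the methoxyethyl chain stays on C7 and the hydrogen stays on C6. The product carries a four-membered ring.

The step drawn here, read from left to right, is a [2+2] cycloaddition of a ketene with an alkyne to a cyclobutenone.

A sceptic wants to know what "the barrier" of this step refers to before accepting any figure. How high is the saddle point? Which kind of energy is being quoted? Does the figure move when the kind of energy changes, and in which direction? Does the choice of standard state move it again?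

The terms come first: the level is ωB97M-V/def2-TZVP//B3LYP-D3(BJ)/def2-SVP in the gas phase, the energies are given in electronic energy and a barrier is counted from the separated molecules, unless something else is named. The calculation gives the step a 6.6 kcal/mol barrier in electronic energy above the separated molecules at ωB97M-V/def2-TZVP//B3LYP-D3(BJ)/def2-SVP in the gas phase.

A bare electronic energy is only the starting entry, so what does zero-point energy do to it? With that term included, the saddle point carries a 7.2 kcal/mol barrier in electronic energy with zero-point energy above the separated molecules at ωB97M-V/def2-TZVP//B3LYP-D3(BJ)/def2-SVP in the gas phase. The barrier, counted from the separated molecules, moves by 0.6 kcal/mol when electronic energy with zero-point energy takes the place of electronic energy at B3LYP-D3(BJ)/def2-SVP in the gas phase: the two values count as about the same.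

What has to be known next is the enthalpy. That count comes to a 6.8 kcal/mol barrier in enthalpy above the separated molecules at ωB97M-V/def2-TZVP//B3LYP-D3(BJ)/def2-SVP in the gas phase. The barrier, counted from the separated molecules, moves by 0.2 kcal/mol when enthalpy takes the place of electronic energy at B3LYP-D3(BJ)/def2-SVP in the gas phase: the two values count as about the same.

Free energy is the next thing to check. The saddle point now carries a 19.0 kcal/mol barrier in free energy (harmonic, 1 atm) above the separated molecules at ωB97M-V/def2-TZVP//B3LYP-D3(BJ)/def2-SVP in the gas phase. The barrier, counted from the separated molecules, rises by 12.4 kcal/mol when free energy (harmonic, 1 atm) takes the place of electronic energy at B3LYP-D3(BJ)/def2-SVP in the gas phase.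

Does the treatment of the low modes matter here? The Grimme treatment brings a 20.0 kcal/mol barrier in free energy (low modes after Grimme, 1 atm) above the separated molecules at ωB97M-V/def2-TZVP//B3LYP-D3(BJ)/def2-SVP in the gas phase. The barrier, counted from the separated molecules, rises by 13.4 kcal/mol when free energy (low modes after Grimme, 1 atm) takes the place of electronic energy at B3LYP-D3(BJ)/def2-SVP in the gas phase.

One question remains open, the standard state. For dissolved molecules the standard state fixes the concentration of each species at unit molarity, where a gas is held at a fixed pressure. Which figures belong to that state? The harmonic treatment yields a 17.1 kcal/mol barrier in free energy (harmonic, 1 M) above the separated molecules at ωB97M-V/def2-TZVP//B3LYP-D3(BJ)/def2-SVP in the gas phase. The barrier, counted from the separated molecules, rises by 10.5 kcal/mol when free energy (harmonic, 1 M) takes the place of electronic energy at B3LYP-D3(BJ)/def2-SVP in the gas phase. The Grimme treatment yields an 18.2 kcal/mol barrier in free energy (low modes after Grimme, 1 M) above the separated molecules at ωB97M-V/def2-TZVP//B3LYP-D3(BJ)/def2-SVP in the gas phase. The barrier, counted from the separated molecules, rises by 11.6 kcal/mol when free energy (low modes after Grimme, 1 M) takes the place of electronic energy at B3LYP-D3(BJ)/def2-SVP in the gas phase.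

Where does the step lead once the saddle point is passed? The path shows a reaction energy that comes to -69.5 kcal/mol in electronic energy between the minima at the two ends of the path at B3LYP-D3(BJ)/def2-SVP in the gas phase. The step has a reaction energy that comes to -70.6 kcal/mol in electronic energy between the minima at the two ends of the path at ωB97M-V/def2-TZVP//B3LYP-D3(BJ)/def2-SVP in the gas phase.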